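Question: which bonds change in `O=C(C(F)(F)F)[C:3]#[N+:9][S-:1].C[C:2](c1c(F)c(F)c(F)c(F)c1F)=[O:7]>>C[C@@:2]1(c2c(F)c(F)c(F)c(F)c2F)[S:1][N:9]=[C:3](C(=O)C(F)(F)F)[O:7]1`, and what does the calculation give for its barrier?

The bonds to be made are C3-O7 and S1-C2, and O7-C2 drops to a single bond. As drawn, from left to right, this step is a 1,3-dipolar cycloaddition of a nitrile sulfide to a carbonyl group.

One reactant holds a chain of three atoms, C3, N9 and S1, with a triple bond between C3 and N9 and a single bond between N9 and S1. N9 carries a formal positive charge and S1, the end of the chain, a formal negative charge. C3, the other end, bears a trifluoroacetyl group. The other reactant is a ketone: its carbonyl carbon C2 bears a methyl group and a pentafluorophenyl group, and is doubly bonded to O7.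

The new bond C3-O7 joins the carbon end of the chain to the carbonyl oxygen, and the new bond S1-C2 joins the sulfur end to the carbonyl carbon. The product contains a five-membered ring, running C2, S1, N9, C3, O7 and closing from O7 to C2. C3-N9 is drawn as a double bond in this ring, and the product carries no formal charges. C2 now has four different neighbours, namely the methyl group, the pentafluorophenyl group, S1 and O7, and the product is drawn with one configuration at this stereocentre.

Nothing was optimised in a solvent model: the gas-phase geometries are kept, and the energy in such a model is computed on them as they are; as its zero a barrier has the separated molecules; one level serves throughout, B3LYP-D3(BJ)/def2-SVP, and the energies are electronic. For this step the calculation gives a barrier of 2.5 kcal/mol in the gas phase and of 3.8 kcal/mol in a conductor-like polarizable continuum model of toluene, a shift of +1.3 kcal/mol with the change of medium. With 52 steps of this class counted, the same change of medium shifts the barrier by +1.9 kcal/mol in the median, and by +1.2 kcal/mol to +2.7 kcal/mol in eight of ten; this step belongs to those counted and lies within that span. Turning to a further step of this class, the barrier in the conductor-like model of toluene is estimated as the one in the gas phase plus 1.9 kcal/mol, in most cases within 0.8 kcal/mol (so far does the span reach from its median); the margin is on the shift alone, not on how true the continuum model is. Worked through for this step, 2.5 kcal/mol plus 1.9 kcal/mol equals 4.4 kcal/mol; in the conductor-like model of toluene the calculation finds 3.8 kcal/mol; the two lie 0.6 kcal/mol apart, inside the margin; the barrier in the gas phase, left as it is, lies 1.3 kcal/mol from the value computed in the conductor-like model of toluene.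

How often such an estimate holds was counted on some computed cases of the class; for further cases it may hold less often.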